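A: In `Cc1cc(-c2cc(F)cc(F)c2)c[c:5]([N:9]=[N+:8]=[N-:2])[n:3]1>>Cc1cc(-c2cc(F)cc(F)c2)c[c:5]2[n:9][n:8][n:2][n:3]12` one bond has to be made, N3-N2, joining the ring nitrogen N3 to the terminal azide nitrogen N2, and the drawing has none to break. That joins two atoms of one molecule. The step drawn here, read from left to right, is an azide-tetrazole ring closure.

B: Read me the atoms around that bond.

A: The azide chain runs from C5 through N9 and N8 to N2, and C5 is a ring carbon bonded directly to N3. N8 carries the formal positive charge and N2 the formal negative charge. In the reactant C5-N9 is drawn as a single bond and N8-N2 as a double bond.

B: Name the rest of the ring as well.

A: The other ring carbon bonded to N3 bears a methyl group. The ring carbon opposite N3 bears a phenyl ring with two fluorine atoms. Both groups are drawn alike on the two sides of the arrow.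

B: Now the product as drawn.

A: It has a five-membered ring fused to the six-membered ring, and it carries no formal charges.

B: Then look at N3-N2.

A: What follows is electronic energy at B3LYP-D3(BJ)/def2-SVP in the gas phase, with each barrier counted from the minimum at the reactant end of the path, wherever nothing else is named. The bond orders are of Wiberg's kind, in the IAO basis and the charges are IAO charges. Take the gap between N3 and N2 in the calculation: 2% of the way along the stretch of the path in which the bonds change, the electronic energy at B3LYP-D3(BJ)/def2-SVP in the gas phase lies 14.0 kcal/mol above the minimum at the reactant end of the path; N3-N2 measures 2.45 Å (bond order 0.09).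

B: With N3-N2 in view, where does the transition state lie?

A: The transition state lies at 47% of the stretch of the path in which the bonds change.

B: How high is the barrier to forming N3-N2?

A: Forming N3-N2 takes a barrier that comes to 19.9 kcal/mol above the minimum at the reactant end of the path, in electronic energy at B3LYP-D3(BJ)/def2-SVP in the gas phase. Beside it, the same bond takes a barrier that comes to 19.7 kcal/mol above the minimum at the reactant end of the path, in electronic energy at ωB97M-V/def2-TZVP//B3LYP-D3(BJ)/def2-SVP in the gas phase.

B: How far has N3-N2 changed in bond order at the transition state?

A: At the transition state the forming bond stands at 36% of its change in bond order; under 40% counts as early and over 60% as late, so it is early; the per cent of the stretch measures something else, the place on the way. The path has a single stage.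

B: Now look again at N3 and N2.

A: Further on, at N3 and N2, 51% of the way along the stretch of the path in which the bonds change, the electronic energy at B3LYP-D3(BJ)/def2-SVP in the gas phase lies 19.8 kcal/mol above the minimum at the reactant end of the path; N3-N2 measures 1.95 Å (bond order 0.48). The point at 51% of that stretch is not the path's end: its energy stands 20.1 kcal/mol above the minimum at the product end of the path. The calculation gives a -0.3 kcal/mol reaction energy between the minima at the two ends of the path, in electronic energy at B3LYP-D3(BJ)/def2-SVP in the gas phase.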